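Which number should I quote as the barrier of this step?

Let us start from the drawing: `CC[S@:5]([CH2:7][CH3:1])=[N:6]C(=O)CC#N>>[CH2:1]=[CH2:7].CC[S:5][NH:6]C(=O)CC#N`. S5 carries two ethyl groups and a double bond to N6. In the labelled ethyl group, C7 is the carbon on sulfur and C1 is the carbon next to it, and C1 carries H1. N6 bears a carbonyl group, which leads through a methylene group to a cyano group. Reading across the arrow, the H1-N6 bond forms, H1-C1 breaks and C7-S5 breaks. C1-C7 rises to a double bond, and S5-N6 drops to a single bond. As drawn, from left to right, this step is a syn elimination of a sulfilimine over five centres, the nitrogen taking the beta hydrogen, giving an alkene and a sulfenamide.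

Your question now divides into three smaller ones. How high is the saddle point above the reactant? How does that height change from one kind of energy to the next? From which minimum does the count begin?

Energies are given in electronic energy at ωB97M-V/def2-TZVP//B3LYP-D3(BJ)/def2-SVP in the gas phase and a barrier is counted from the reactant at its lowest located minimum, unless something else is named. On that footing, the calculation finds a barrier of 37.3 kcal/mol at ωB97M-V/def2-TZVP//B3LYP-D3(BJ)/def2-SVP in the gas phase, in electronic energy, above the reactant at its lowest located minimum. The first rung of the ladder brings a barrier of 33.7 kcal/mol at ωB97M-V/def2-TZVP//B3LYP-D3(BJ)/def2-SVP in the gas phase, in electronic energy with zero-point energy, above the reactant at its lowest located minimum. The enthalpy of activation is the enthalpy of the saddle point minus the enthalpy of the reactant. For this step it comes out as a barrier of 33.4 kcal/mol at ωB97M-V/def2-TZVP//B3LYP-D3(BJ)/def2-SVP in the gas phase, in enthalpy, above the reactant at its lowest located minimum. Next on the ladder stands a barrier of 35.0 kcal/mol at ωB97M-V/def2-TZVP//B3LYP-D3(BJ)/def2-SVP in the gas phase, in free energy (harmonic, 1 atm), above the reactant at its lowest located minimum. The treatment of the low modes is the next choice, and it brings a barrier of 34.4 kcal/mol at ωB97M-V/def2-TZVP//B3LYP-D3(BJ)/def2-SVP in the gas phase, in free energy (low modes after Grimme, 1 atm), above the reactant at its lowest located minimum. Then comes the standard state, and the harmonic treatment there has a barrier of 35.0 kcal/mol at ωB97M-V/def2-TZVP//B3LYP-D3(BJ)/def2-SVP in the gas phase, in free energy (harmonic, 1 M), above the reactant at its lowest located minimum. With the low modes treated as before, the step has a barrier of 34.4 kcal/mol at ωB97M-V/def2-TZVP//B3LYP-D3(BJ)/def2-SVP in the gas phase, in free energy (low modes after Grimme, 1 M), above the reactant at its lowest located minimum.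

Where else can a count begin? The path has a minimum at its reactant end. From there the step shows a barrier of 28.4 kcal/mol at ωB97M-V/def2-TZVP//B3LYP-D3(BJ)/def2-SVP in the gas phase, in electronic energy, above the minimum at the reactant end of the path.

Where does the step lead? It ends in the alkene `C=C` and the sulfenamide `CCSNC(=O)CC#N`. The step has a -7.8 kcal/mol reaction energy at ωB97M-V/def2-TZVP//B3LYP-D3(BJ)/def2-SVP in the gas phase, in electronic energy, between the minima at the two ends of the path. The step also has a -13.5 kcal/mol reaction energy at B3LYP-D3(BJ)/def2-SVP in the gas phase, in electronic energy, between the minima at the two ends of the path.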